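What did the forecaster have to go on? It had two drawn molecules, the product, the list of bonds that change, and the level and medium of the calculation that was to come. It had no energy, no distance and no bond order. The reaction is `C[C:2]#[N:5].C#[C:1][OH:8]>>C#[C:1]/[N:5]=[C:2](/C)[OH:8]`, and partner A is `C#[C:1][OH:8]`, which bears C1 and O8, and partner B is `C[C:2]#[N:5]`, which bears C2 and N5. The drawing settles the bookkeeping. N5-C1 forms, C2-O8 forms, and O8-C1 breaks. The hydroxyl oxygen leaves one carbon atom and arrives at the other, while the nitrogen atom takes the place that it vacates. The four labelled atoms C1, O8, C2 and N5 must then close a ring of four atoms at the saddle point.

How did the forecaster get from there to numbers? The forecaster reasoned that a four-centre exchange of this kind would align its orbitals poorly and should therefore be costly. It thought that the carbon-oxygen bond at the alkyne carbon would be strong, and that breaking it would be the dominant cost. The forecaster argued that C1 would have to bend out of its linear arrangement, which should cost further distortion. It reasoned that the methyl group on C2 would make that carbon a somewhat poorer acceptor for the oxygen. From this the forecaster expected a high barrier. For the geometry it expected the new carbon-oxygen bond to be still long at the saddle point, and it expected the new nitrogen-carbon bond to be longer still. The forecaster thought that the product would lie below the reactants, which should pull the saddle point toward the reactant side, yet it judged that the rigid four-centre requirement would keep the geometry balanced. Its guess for the position of the transition state was central.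

What has to be known first? Whether the saddle point is a true one, and what moves in it. The optimised structure has a single imaginary frequency of 561i cm-1, and the path has a single stage. Which bond carries that motion? In the mode, C2-O8 makes up 72% of the stretching of the three forming and breaking bonds in the imaginary mode, while N5-C1 makes up 9% of the stretching of the three forming and breaking bonds in the imaginary mode.

Next, how long are the two new bonds at that point? The nitrogen-carbon contact comes out with N5-C1 at 1.47 Å at the transition state. On this distance, the forecast of 1.95 Å for N5-C1 came out 0.48 Å too long. For scale, the finished bond has N5-C1 at 1.33 Å at the product end of the path. The oxygen's new contact is found with C2-O8 at 1.81 Å at the transition state. The forecast of 1.85 Å for C2-O8 came out 0.04 Å too long, which counts as a hit. The old bond of the oxygen atom shows O8-C1 at 1.51 Å, against O8-C1 at 1.30 Å at the reactant end of the path.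

Lengths alone do not say how far a bond has come, so a second measure is needed; bond orders are Wiberg bond orders in the IAO basis and charges are IAO charges, at B3LYP-D3(BJ)/def2-SVP. By that measure N5-C1 has made 74% of its change in bond order at the transition state. For the other two, C2-O8 has made 42% of its change in bond order and O8-C1 has made 36% of its change in bond order. As for the sequence, along the path C2-O8 lags behind N5-C1, and along the path O8-C1 lags behind N5-C1. What do the three bonds give as a mean? Here on average the three forming and breaking bonds stand at 51% of their change in bond order at the transition state. Regarding where the saddle point lies between the two ends, the blind forecast that the transition state would be central holds: the transition state is central.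

Which way does charge move between the two molecules? At the saddle point partner B has given up 0.22 e of charge at the transition state.

Now the energies, and with them a convention: unless something else is named, an energy here is an electronic energy at ωB97M-V/def2-TZVP on geometries from B3LYP-D3(BJ)/def2-SVP in the gas phase, and a barrier is counted from the separated molecules. Where does the cost sit? A split into the bending of each molecule and their mutual interaction speaks to that: the 54.4 kcal/mol of electronic energy to distort partner A, the 10.8 kcal/mol of electronic energy to distort partner B and the electronic interaction energy of -3.4 kcal/mol between them add up to the barrier of 61.8 kcal/mol in electronic energy above the separated molecules at B3LYP-D3(BJ)/def2-SVP in the gas phase. Between the two molecules, the electronic distortion energy of partner B at B3LYP-D3(BJ)/def2-SVP in the gas phase, 10.8 kcal/mol, is smaller than that of partner A, 54.4 kcal/mol.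

How much depends on the functional? One other method on the same geometry yields a 71.4 kcal/mol barrier in electronic energy above the separated molecules at M06-2X/def2-TZVP//B3LYP-D3(BJ)/def2-SVP in the gas phase. The value to be judged is a 67.1 kcal/mol barrier in electronic energy above the separated molecules at ωB97M-V/def2-TZVP//B3LYP-D3(BJ)/def2-SVP in the gas phase. Set against it, the blind forecast of 48.0 kcal/mol for the barrier in electronic energy above the separated molecules at ωB97M-V/def2-TZVP//B3LYP-D3(BJ)/def2-SVP in the gas phase came out 19.1 kcal/mol too low.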